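Look at the reactant `[H]/[N:9]=[CH:5]/[NH:6][C:3](O)=[CH2:7]` with me and read what sits around the reacting atoms. C3 carries a hydroxyl group, a double bond to the methylene carbon C7, and a single bond to N6. N6 bears one hydrogen and is joined to C5, and C5 is doubly bonded to N9, an imine nitrogen with a hydrogen of its own. Now look at the product `[H]/[C-:5]=[NH+:9]/[CH2:7]/[C:3](O)=[N:6]\[H]`. What has changed? C7-N9 forms, and N6-C5 breaks. N6-C3 rises to a double bond, and C3-C7 drops to a single bond. In the product as drawn, C5 has a formal negative charge and N9 a formal positive one. You can trace the reacting atoms yourself: C7, C3, N6, C5, N9. At the saddle point they form a ring of five atoms.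

The saddle point and the minima on both sides of it were optimised at B3LYP-D3(BJ)/def2-SVP, and every other level enters as a single point on those structures. Here is what is open for you. How high is the barrier of this step? By how much does the number differ when another level is named behind it?

You need a convention before any energy: barriers are counted from the minimum at the reactant end of the path; unless something else is named they are given in electronic energy, in the gas phase, at B3LYP-D3(BJ)/def2-SVP.

Take the shifts one level at a time. With the dispersion term left out of the name, going from B3LYP-D3(BJ)/def2-SVP to B3LYP/def2-SVP//B3LYP-D3(BJ)/def2-SVP, in electronic energy in the gas phase, moves the barrier, counted from the minimum at the reactant end of the path, by 0.9 kcal/mol, which counts as about the same. What about the remaining level? In the calculation, going from B3LYP-D3(BJ)/def2-SVP to ωB97M-V/def2-TZVP//B3LYP-D3(BJ)/def2-SVP, in electronic energy in the gas phase, raises the barrier, counted from the minimum at the reactant end of the path, by 4.0 kcal/mol.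

Now the barriers themselves, in the same order of levels: with the saddle point and the minima on both sides kept as optimised at B3LYP-D3(BJ)/def2-SVP, the barrier in electronic energy above the minimum at the reactant end of the path in the gas phase comes to 71.9 kcal/mol at B3LYP-D3(BJ)/def2-SVP, 72.7 kcal/mol at B3LYP/def2-SVP and 75.8 kcal/mol at ωB97M-V/def2-TZVP.

And where does the product end of the path lie? At the geometry's own level the step has a reaction energy of 35.0 kcal/mol in electronic energy between the minima at the two ends of the path at B3LYP-D3(BJ)/def2-SVP in the gas phase. The single points then yield a reaction energy of 35.0 kcal/mol in electronic energy between the minima at the two ends of the path at B3LYP/def2-SVP//B3LYP-D3(BJ)/def2-SVP in the gas phase and a reaction energy of 31.2 kcal/mol in electronic energy between the minima at the two ends of the path at ωB97M-V/def2-TZVP//B3LYP-D3(BJ)/def2-SVP in the gas phase.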